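Drawn with its labels, the step is `C[C:1]1=[C:9](c2ccncc2)[CH2:4][S:5](=O)(=O)[CH2:6]1>>C[C:1]([C:9](c1ccncc1)=[CH2:4])=[CH2:6].O=[S:5]=O`. As drawn, from left to right, this step is a cheletropic loss of sulfur dioxide from a 3-sulfolene to a diene. The reactant `C[C:1]1=[C:9](c2ccncc2)[CH2:4][S:5](=O)(=O)[CH2:6]1` is a five-membered ring with one sulfur atom in it, and that sulfur carries two oxygens as a sulfonyl group. S5 is the sulfur, and the ring bonds it to the methylene carbons C4 and C6, each of which bears two hydrogens. The ring double bond lies between C1 and C9. C1 bears a methyl group. C9 bears a pyridine ring, attached through the ring carbon para to the pyridine nitrogen. C4 is the methylene carbon bonded to C9, and C6 is the one bonded to C1. Two separate molecules stand on the product side. One is the diene `[CH2:6]=[C:1](C)[C:9](=[CH2:4])c1ccncc1`, an open chain of the four carbons C4, C9, C1 and C6. The other is `O=[S:5]=O`, which consists of S5 and its two oxygens. Two bonds break, C4-S5 and C6-S5, and S5 keeps no bond to carbon. C4-C9 rises to a double bond, and C1-C6 rises to a double bond. C9-C1 drops to a single bond. The drawing shows no new bond between atoms that are unbonded in the reactant. A single level serves throughout, B3LYP-D3(BJ)/def2-SVP in the gas phase, for geometries and harmonic frequencies too; the class is one in which one molecule becomes two; a reaction energy here is the product side's energy less the reactant side's, taken between the separate, relaxed molecules of the two sides. For this step the calculation gives a reaction energy of 9.8 kcal/mol in electronic energy and of 6.6 kcal/mol with zero-point energy: its correction is -3.2 kcal/mol. Every vibration keeps some energy even at absolute zero, its zero-point energy; one molecule ends as two, so some vibrations have turned into free motion, and the product side holds less zero-point energy. Taking every class together, over 8,144 computed steps in which one molecule becomes two, none larger than 24 non-hydrogen atoms, the corrections have their median at -3.8 kcal/mol; -5.0 kcal/mol to -2.4 kcal/mol holds four in five; without a class to go by, the estimate is the electronic reaction energy less 3.8 kcal/mol, give or take 1.4 kcal/mol. Counting this class alone, 493 steps give a median correction of -3.5 kcal/mol, four in five between -3.8 kcal/mol and -3.2 kcal/mol; the step told here stands at the upper end of that range. For a further step of the class: take 3.5 kcal/mol off its electronic reaction energy to obtain the one with zero-point energy; margin 0.3 kcal/mol (how far that range reaches from its median); what the margin covers is the correction's spread, not the error of a reaction energy. The coarser rule, worked on this step, gives 6.0 kcal/mol where the calculation has 6.6 kcal/mol: 0.6 kcal/mol apart, inside the coarser rule's margin of 1.4 kcal/mol. The class's rule yields 9.8 kcal/mol less 3.5 kcal/mol, that is 6.3 kcal/mol, and leaves 0.3 kcal/mol to the computed 6.6 kcal/mol: inside the class's margin of 0.3 kcal/mol; the nearer estimate is the class's. With the geometries unchanged, a better level, ωB97M-V/def2-TZVP, gives this step an electronic reaction energy of +18.9 kcal/mol.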